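`CC[c:9]1o[cH:2][cH:1][cH:6]1.FC(F)[CH:4]=[O:8]>>CC[C@@:9]12O[C@@H:2]([CH:1]=[CH:6]1)[C@H:4](C(F)F)[O:8]2`

`CO[c:9]1o[cH:2][cH:1][cH:6]1.FC(F)[CH:4]=[O:8]>>CO[C@:9]12O[C@H:2]([CH:1]=[CH:6]1)[C@@H:4](C(F)F)[O:8]2`

Taken from left to right as drawn, each of the two reactions is a hetero-Diels-Alder reaction of a diene with a heterodienophile.

Single change between the two structures: the group on C9, an ethyl group in the ethyl member and a methoxy group in the methoxy member. Left-hand side, in both members: two separate molecules. The first is a five-membered ring made of C9, the ring oxygen, C2, C1 and C6, drawn with double bonds at C6-C9 and C2-C1. The second is an aldehyde, its carbon C4 double-bonded to O8 and carrying a difluoromethyl group. Right-hand side: one bicyclic molecule with C9 and C2 as bridgeheads, linked three ways: through the ring oxygen, through C6 and C1, and through O8 and C4. Two bonds form that the left-hand side lacks: C2-C4 and C9-O8. As drawn, no bond breaks outright. What goes is double-bond status: C2-C1, C6-C9 and C4-O8 each drop to a single bond, while C1-C6 rises to a double bond. The changed group sits directly on C9, an atom whose bonds change. On the left, C9 is a ring carbon of the diene. On the right, C9 is the bridgehead holding the new bond to O8.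

At neither level is a structure relaxed again: reactants and products stand as optimised at B3LYP-D3(BJ)/def2-SVP; which member has the lower, that is the more negative, reaction energy is said only for differences above 1.0 kcal/mol; right-hand side less left-hand side, taken between the separate, relaxed molecules of the two sides: that is either member's reaction energy; gas phase and electronic energy are common to the four reaction energies.

The ethyl member has a reaction energy of -4.6 kcal/mol at B3LYP-D3(BJ)/def2-SVP, the methoxy member one of -9.3 kcal/mol; the methoxy member's reaction energy is the lower of the two, by 4.7 kcal/mol.

The ethyl member's reaction energy at ωB97M-V/def2-TZVP amounts to -8.3 kcal/mol, the methoxy member's to -13.1 kcal/mol: a difference of 4.8 kcal/mol, and the methoxy member lies lower.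

The difference, the methoxy member's reaction energy less the ethyl member's, is what a formal exchange would cost or give: the methoxy member's reaction forwards together with the ethyl member's backwards.

The ethyl member's reaction energy shifts by -3.7 kcal/mol between B3LYP-D3(BJ)/def2-SVP and ωB97M-V/def2-TZVP; the methoxy member's shifts by -3.8 kcal/mol; the difference reads -4.7 kcal/mol at B3LYP-D3(BJ)/def2-SVP and -4.8 kcal/mol at ωB97M-V/def2-TZVP and so changes by 0.1 kcal/mol.

The count for this class covers 1,499 pairs built from 1,358 reactions: one reaction energy shifts by 1.3 kcal/mol and a pair's difference by 0.5 kcal/mol (median sizes); in eight pairs out of ten the difference changes by 1.3 kcal/mol at most; a lower member is named at B3LYP-D3(BJ)/def2-SVP in 1,075 pairs; at ωB97M-V/def2-TZVP that member stays lower in 960, gives way in 2, and the call is too close in 113; this pair was itself counted for the class.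

For one more pair from the class, estimate the difference at ωB97M-V/def2-TZVP by the one at B3LYP-D3(BJ)/def2-SVP; eight times out of ten the two lie within 1.3 kcal/mol; the lower member stays the lower in 960 of 1,075 pairs that can be ranked; a difference changes by 0.5 kcal/mol in the median, a reaction energy on its own shifts by 1.3 kcal/mol: at least twice as much; the 1.3 kcal/mol reflects how the differences scatter, not how accurate either level is.

In this pair the difference changes by 0.1 kcal/mol, within the rule's 1.3 kcal/mol; the ranking is the same both times: the methoxy member lies lower at B3LYP-D3(BJ)/def2-SVP and at ωB97M-V/def2-TZVP.

How often such an estimate holds was counted on some computed cases of the class; for further cases it may hold less often.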